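`C[C:4]1(C)[CH:6]=[CH:7][CH:9]=[CH:8][S:1]1>>C[C:4](C)=[CH:6]/[CH:7]=[CH:9]\[CH:8]=[S:1]`

`CCO[C:6]1=[CH:7][CH:9]=[CH:8][S:1][C:4]1(C)C>>CCO[C:6](/[CH:7]=[CH:9]\[CH:8]=[S:1])=[C:4](C)C`

The two reactions shown share their class: either one, taken from left to right as drawn, is a six-electron ring opening of a 2H-thiopyran, in which the bond from sulfur to the saturated ring carbon breaks, to an open-chain thiocarbonyl compound with a cis middle double bond.

The two structures differ at one position: C6 carries a hydrogen atom in the hydrogen member and an ethoxy group, bound through its oxygen, in the ethoxy member. On the left-hand side of each reaction stands a six-membered ring that contains one sulfur atom and two carbon-carbon double bonds. Within that ring, S1 is joined to C8 and to C4, the saturated carbon with its two methyl groups. On the right-hand side stands an open chain from C4 to S1, with S1 as a terminal atom. S1-C4 breaks. C4-C6 rises to a double bond, as do C7-C9 and S1-C8; C6-C7 and C9-C8 drop to single bonds. The changed group thus stands, on both sides, on an atom whose bonds change. On the left-hand side, C6 is an end of the C6-C7 double bond and the neighbour of C4, with C4 between C6 and S1. On the right-hand side, C6 is an end of the C4-C6 double bond, with C7 and C9 standing between C6 and C8.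

Right-hand side less left-hand side, taken between the reactant and the product, each at its lowest located minimum: that is either member's reaction energy; the four reaction energies are computed at B3LYP-D3(BJ)/def2-SVP for the gas phase; the four numbers rest on the structures optimised at B3LYP-D3(BJ)/def2-SVP, on which the harmonic frequencies are computed at the same level; reaction energies are ranked with their signs, the more negative being the lower, and not ranked at 1.0 kcal/mol or less apart; each free energy is that of ideal gases at 1 atm and 298.15 K. The hydrogen member has a reaction energy of 10.9 kcal/mol in electronic energy, the ethoxy member one of 17.0 kcal/mol, so that the hydrogen member lies 6.1 kcal/mol lower. For the reaction energy in free energy the calculation returns 7.8 kcal/mol for the hydrogen member and 13.4 kcal/mol for the ethoxy member; the hydrogen member's reaction energy is the lower of the two, by 5.6 kcal/mol. The difference, the ethoxy member's reaction energy less the hydrogen member's, is itself a reaction energy: that of a formal exchange, the ethoxy member's reaction run forwards and the hydrogen member's run backwards. The hydrogen member's reaction energy shifts by -3.1 kcal/mol between electronic energy and free energy; the ethoxy member's shifts by -3.6 kcal/mol; the difference reads +6.1 kcal/mol in electronic energy and +5.6 kcal/mol in free energy and so changes by 0.5 kcal/mol. Within the class (222 counted pairs from 205 reactions), 0.3 kcal/mol is the median size of a difference's change, 2.8 kcal/mol that of a reaction energy's shift; in eight pairs out of ten the change is 0.6 kcal/mol or less; a lower member can be named in electronic energy in 181 pairs: in free energy the same member is lower in 171, the other in none, and the call is too close in 10; this pair is one of the pairs counted for the class. In the case of one more pair from this class, the difference in electronic energy is kept as the estimate in free energy, with 0.6 kcal/mol either way covering eight cases out of ten; the ranking is kept in 171 of 181 ranked pairs; single reaction energies are shifted at least twice as much, 2.8 kcal/mol against 0.3 kcal/mol in the median; agreement between the two settings is counted; the accuracy of the harmonic treatment is a separate matter. In this pair the difference changes by 0.5 kcal/mol, within the rule's 0.6 kcal/mol; and the hydrogen member keeps the lower reaction energy from electronic energy to free energy.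

How often such an estimate holds was counted on some computed cases of the class; for further cases it may hold less often.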